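Take a look at the step on the board: `CCC[C@@H:7]([CH3:9])[Se@@:6](C)=[O:4]>>CCC[CH:7]=[CH2:9].C[Se:6][OH:4]`. Which bonds have to be made and broken here? H9-O4 forms, H9-C9 breaks, C7-Se6 breaks, C9-C7 rises to a double bond, and Se6-O4 drops to a single bond. That makes one new bond and two lost ones, plus two bonds that change their order. The step drawn here, read from left to right, is a selenoxide syn elimination.

Let us read the structures slowly, atom by atom, beginning on the left. The reactant is a single molecule, and you find the selenium atom Se6 in the middle of it. What does Se6 carry as drawn? Three things: a methyl group, the oxygen O4 on a double bond, and the carbon C7. And what sits on C7? Besides Se6 there are one hydrogen, the carbon C9 and a propyl chain. The drawing marks C7 as a stereocentre, and it marks Se6 as one as well. C9 is a methyl carbon with three hydrogens, and H9 is one of these three. So C9 is bonded to C7 and to hydrogens alone.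

How many atoms carry labels in the changes? Five: O4, Se6, C7, C9 and H9. The propyl chain on C7 and the methyl group on Se6 have no bond on the list of changes.

Now turn to the right side, where you see two molecules. One is a hydrocarbon, five carbons long, with its double bond at the end of the chain. There C9 is a methylene end, and C7 carries one hydrogen and the propyl chain. The other molecule is the selenium fragment. Se6 still carries its methyl group and O4, and the former H9 is now bonded to O4, which makes a hydroxy group on selenium. Where has H9 gone, then? From C9 to O4, inside the one reactant molecule. Neither product carries a stereocentre as drawn.

How far a bond has come means the share that it has made of its change in Wiberg bond order between the path's two ends; energies are electronic, at B3LYP-D3(BJ)/def2-SVP, in the gas phase, counted from the minimum at the reactant end of the path. 18.1 kcal/mol up to the saddle point, -4.7 kcal/mol from end to end of the path. The saddle point in numbers: H9-O4 1.32 Å (bond order 0.38), H9-C9 1.31 Å (bond order 0.52) and C7-Se6 2.52 Å (bond order 0.43). At the saddle point the three forming and breaking bonds have come 47% of their way on the mean; its class, 35 steps computed alike, has a median of 46%, with eight of ten from 44% to 48%: this step lies at the upper edge of that span, within a point of its end. Cut in two at their median reaction energy, -6.7 kcal/mol, these steps stand so: the more downhill half has its saddle points at a median of 46%, the other half at 47%: within a point of each other: in this class the two halves do not part; this step is of the less downhill half. From class to class: of the 116 classes computed alike, the third whose median reaction energies are the most downhill (-107.7 kcal/mol to -31.9 kcal/mol) has its classes' saddle points at a median of 27%, the middle third 40%, the third at the uphill end (-6.0 kcal/mol to +37.8 kcal/mol) 51%; this step's class, at -6.7 kcal/mol, is of the middle third; for related steps textbooks know this direction, the more downhill the earlier the saddle point, as the Hammond postulate. Within 2 points of the median of this step's class: there lie eight of ten or more of its steps, and so much a next step of the class has to allow for. On the same geometries the more reliable ωB97M-V/def2-TZVP gives this step a barrier of 25.2 kcal/mol.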